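At the reactant end of the path, before any bond has started to change, the molecule is `CC(=O)C1=C[C@@H](c2ccccc2)N=NC1`, and the step as drawn is `CC(=O)[C:5]1=[CH:8][C@@H:7](c2ccccc2)[N:1]=[N:6][CH2:9]1>>CC(=O)[C:5](/[CH:8]=[CH:7]\c1ccccc1)=[CH2:9].[N:1]#[N:6]`. The step drawn here, read from left to right, is a retro-Diels-Alder loss of dinitrogen from a 3,6-dihydropyridazine to a diene. The reactant is a six-membered ring of four carbons and two nitrogens; going round it, the atoms are C5, C8, C7, N1, N6 and C9. C5 and C8 share the carbon-carbon double bond of the ring, and N1 and N6 share its nitrogen-nitrogen double bond. These two units are linked on one side through C7 and on the other through C9, both saturated ring carbons. C5 bears an acetyl group, whose carbonyl carbon is bonded directly to it. C8 bears one hydrogen and stands between the carbon with the acetyl group and the carbon with the phenyl group. C7 bears that phenyl group and one hydrogen, and it is a stereocentre, drawn with a defined configuration. C9 is a methylene group with no other substituent, and N1 and N6 bear no substituents at all. Of the two carbons attached to the nitrogens, then, one carries the phenyl group and the other carries only hydrogens, while the acetyl group sits on the ring carbon next to C9. In the step, C7-N1 breaks and C9-N6 breaks. These are the two bonds that go, and no bond forms between atoms that were unlinked in the reactant. Four further bonds change their order: C7-C8 rises to a double bond, C5-C9 rises to a double bond, N6-N1 rises to a triple bond, and C8-C5 drops to a single bond. One molecule gives two. The nitrogens leave as dinitrogen, `[N:1]#[N:6]`, and the carbons remain as the open-chain diene `[CH2:9]=[C:5](/[CH:8]=[CH:7]\c1ccccc1)C(C)=O`. Every group stays on the atom that bore it in the reactant: the acetyl group on C5, the phenyl group on C7. C9 ends as a terminal methylene group on C5, and across the C7-C8 double bond the phenyl group and C5 are drawn cis. Energies are electronic, at B3LYP-D3(BJ)/def2-SVP in the gas phase, counted from the minimum at the reactant end of the path; how far a bond has come means the share made of its change in Wiberg bond order between the path's two ends. This step's barrier is 7.4 kcal/mol and its reaction energy -32.8 kcal/mol. The saddle point in numbers: C7-N1 1.99 Å (bond order 0.48) and C9-N6 1.67 Å (bond order 0.71). On the mean the two breaking bonds have come 36% of their way at the saddle point; the 274 steps of its class computed alike show a median of 38%, eight of ten between 35% and 41%: this step lies at the lower edge of that span, within a point of its end. Up to a reaction energy of -31.5 kcal/mol, their median, these steps make up the more downhill half, with saddle points at a median of 38%; the other half at 39%: within a point of each other: in this class the two halves do not part; this step is of the more downhill half. The 87 classes computed alike, cut in three by their median reaction energies: in the most downhill third (-107.9 kcal/mol to -31.5 kcal/mol) the classes' saddle points lie at a median of 27%, in the middle third at 39%, in the third at the uphill end (-9.5 kcal/mol to +39.7 kcal/mol) at 51%; this step's class, at -31.5 kcal/mol, is of the first third; for related steps textbooks know this direction, the more downhill the earlier the saddle point, as the Hammond postulate. A next step of this step's class has 3 points to allow for around the class's median: eight of ten or more of its steps keep within that.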